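The forecaster's first thought on seeing `CO[c:2]1o[cH:8][cH:7][cH:1]1.c1coc([CH:6]=[O:9])n1>>CO[C@:2]12O[C@H:8]([CH:7]=[CH:1]1)[O:9][C@@H:6]2c1ncco1` was that the furan would act through its four ring carbons and that the aldehyde would act through its carbon-oxygen double bond. As drawn, from left to right, this step is a hetero-Diels-Alder reaction of a diene with a heterodienophile. Partner A is `CO[c:2]1[cH:1][cH:7][cH:8]o1`, which bears C1, C2, C7 and C8, and partner B is `[O:9]=[CH:6]c1ncco1`, which bears C6 and O9. C2 carries the methoxy group, and C6 carries the oxazole ring. Two bonds must form, C2-C6 and C8-O9. In the drawn product C1-C7 rises to a double bond, and C2-C1, C7-C8 and C6-O9 each drop to a single bond.

The forecaster reasoned that the methoxy group would make partner A rich in electrons. It reasoned that the oxazole ring would pull electrons away and leave C6 strongly electrophilic. The forecaster expected partner A to attack C6, with the electron-rich end of the diene leading, but mistook C2 for that end, which in this methoxyfuran is C8. The carbonyl oxygen should be a poor partner until charge had built up, so C8-O9 should lag. The forecaster thought that the ring oxygen would support positive charge at C8, and that O9 would carry its negative charge comfortably. The uneven bond formation should therefore cost little. The forecaster pictured a transition state with C2-C6 well advanced and C8-O9 still long.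

Two things should pull against each other in the barrier. Disturbing the furan ring should raise it. The match between a rich diene and a poor aldehyde should lower it. The forecaster judged that this step should be accessible but not trivial in the gas phase. The forecaster concluded that the transition state should be central overall, with one bond well on its way and the other scarcely begun.

Now the calculated structures. The transition state is endo, and its reacting atoms form a ring of six atoms. From partners to product, the path runs in one stage. The saddle point has a single imaginary frequency of 538i cm-1. In that motion, C2-C6 makes up 58% of the stretching of the two forming bonds in the imaginary mode, and C8-O9 makes up 42% of the stretching of the two forming bonds in the imaginary mode.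

Start with the new carbon-carbon bond. The optimised saddle point has C2-C6 measuring 1.97 Å at the transition state, and the forecast of 2.05 Å for C2-C6 turned out 0.08 Å too long, which counts as a hit. The new carbon-oxygen bond comes next, with C8-O9 measuring 1.90 Å. The forecast of 2.55 Å for C8-O9 turned out 0.65 Å too long. The same two bonds end up as C2-C6 measuring 1.60 Å at the product end of the path and C8-O9 measuring 1.46 Å.

Distances are one way to read the structure, and electron counts are another. The charges are IAO charges and the bond orders are of Wiberg's kind, in the IAO basis, at B3LYP-D3(BJ)/def2-SVP. The new bonds appear with C2-C6 with a bond order of 0.50 at the transition state and C8-O9 with a bond order of 0.43. The old furan ring shows C1-C7 with a bond order of 1.63, C2-C1 with a bond order of 1.16 and C7-C8 with a bond order of 1.21. Partner B shows C6-O9 with a bond order of 1.32. Of the new bonds, C2-C6 stands at 57% of its change in bond order, and C8-O9 stands at 49% of its change in bond order. The two forming bonds have made 53% of their change in bond order on average, and the blind forecast that the transition state would be central holds: the transition state is central.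

Next comes the charge. Between the two molecules, partner A has given up 0.35 e of charge at the transition state, and partner B has taken up 0.35 e of charge at the transition state. The aldehyde carbon shows C6 with a charge of 0.24 e at the reactant end of the path, and then C6 with a charge of 0.07 e at the transition state. Its oxygen shows O9 with a charge of -0.37 e at the reactant end of the path, and then O9 with a charge of -0.45 e at the transition state. On the furan side, the ring carbon that meets that oxygen shows C8 with a charge of -0.01 e at the reactant end of the path, and then C8 with a charge of 0.19 e at the transition state. As for the frontier orbitals of the separate partners, the gap from the HOMO of partner B to the LUMO of partner A at B3LYP-D3(BJ)/def2-SVP, 8.2 eV, is larger than the gap from the HOMO of partner A to the LUMO of partner B at B3LYP-D3(BJ)/def2-SVP, 3.2 eV.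

What a chemist planning this step wants last is the energy. What follows is electronic energy at ωB97X-D/def2-SVP on geometries from B3LYP-D3(BJ)/def2-SVP in the gas phase, with each barrier counted from the separated molecules, wherever nothing else is named. Across the whole step the calculation has a reaction energy of -0.1 kcal/mol between the separate, relaxed molecules of the two sides, in electronic energy at ωB97X-D/def2-SVP//B3LYP-D3(BJ)/def2-SVP in the gas phase. Getting over the saddle point takes a barrier that comes to 20.8 kcal/mol above the separated molecules, in electronic energy at ωB97X-D/def2-SVP//B3LYP-D3(BJ)/def2-SVP in the gas phase. The blind forecast of 22.0 kcal/mol for the barrier in electronic energy above the separated molecules at ωB97X-D/def2-SVP//B3LYP-D3(BJ)/def2-SVP in the gas phase turned out 1.2 kcal/mol too high, which counts as a hit.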